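`C[SiH:6](C)[CH2:8][CH:7]=[O:4]>>C[SiH:6](C)[O:4][CH:7]=[CH2:8]` is the hydrogen member and `C[SiH:6](C)[CH2:8][C:7](c1ccoc1)=[O:4]>>C[SiH:6](C)[O:4][C:7](c1ccoc1)=[CH2:8]` the 3-furyl member. One class holds both reactions shown: taken from left to right as drawn, either one is a 1,3-shift of a silyl group from carbon to oxygen.

Common to both reactions is the chain of four atoms Si6, C8, C7 and O4, with two methyl groups and one hydrogen on Si6. On the left-hand side of each reaction, Si6 is bonded to the methylene carbon C8, C8 to the carbonyl carbon C7, and C7 by a double bond to O4; the hydrogen member has an aldehyde there, the 3-furyl member a ketone. On the right-hand side, Si6 is bonded to O4, O4 to C7, and C7 by a double bond to C8; each of these molecules is a silyl enol ether. The right-hand side has the Si6-O4 bond, which forms, and has lost Si6-C8, which breaks. Between the same two sides, C8-C7 rises to a double bond and C7-O4 drops to a single bond. The one group that is changed stands on C7: a hydrogen atom in the hydrogen member, a 3-furyl ring in the 3-furyl member, joined to C7 by a ring carbon. On both sides that group is bonded directly to an atom of C8-C7 and C7-O4, while C7 itself is a neighbour of C8 and O4, the two atoms that bear Si6 on one side or the other.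

One definition serves both members: right-hand side less left-hand side, taken between the reactant and the product, each at its lowest located minimum; reaction energies are ranked with their signs, the more negative being the lower, and not ranked at 1.0 kcal/mol or less apart; neither kind of energy has structures of its own: structures and harmonic frequencies are those of B3LYP-D3(BJ)/def2-SVP; what is compared throughout is the reaction energy at B3LYP-D3(BJ)/def2-SVP in the gas phase; each free energy is that of ideal gases at 1 atm and 298.15 K. The hydrogen member's reaction energy in electronic energy amounts to -9.5 kcal/mol, the 3-furyl member's to -6.4 kcal/mol; the two differ by 3.1 kcal/mol, with the hydrogen member the lower. In free energy, -8.8 kcal/mol is computed as the reaction energy of the hydrogen member, -6.7 kcal/mol as that of the 3-furyl member, so that the hydrogen member lies 2.1 kcal/mol lower. Subtracting the hydrogen member's reaction energy from the 3-furyl member's gives the energy of a formal exchange: the 3-furyl member's reaction forwards, the hydrogen member's backwards. Between electronic energy and free energy the shifts in reaction energy are +0.7 kcal/mol for the hydrogen member, -0.3 kcal/mol for the 3-furyl member; that takes the difference from +3.1 kcal/mol to +2.1 kcal/mol: a change of 1.0 kcal/mol. Within the class (196 counted pairs from 185 reactions), this change of the kind of energy shifts a reaction energy by 0.5 kcal/mol and the difference within a pair by 0.6 kcal/mol, median sizes; in eight pairs out of ten the difference changes by at most 1.2 kcal/mol; for the 145 pairs that can be ranked in electronic energy, the ranking in free energy is the same in 136, reversed in none and too close to call in 9; the pairs counted for the class include this pair. Given a further pair from this class, the difference in electronic energy serves as the estimate in free energy, to within 1.2 kcal/mol eight times out of ten; the lower member stays the lower in 136 of 145 pairs that can be ranked; here the difference is no steadier than a single reaction energy, whose median shift is 0.5 kcal/mol against 0.6 kcal/mol; what is measured is the change of the kind of energy, not the error of the harmonic treatment. The rule, applied to this pair, misses by 1.0 kcal/mol, within the 1.2 kcal/mol allowed; and the hydrogen member keeps the lower reaction energy from electronic energy to free energy.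

How often such an estimate holds was counted on some computed cases of the class; for further cases it may hold less often.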